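`C=C[C:6]#[N+:7][O-:9].C[C:8](C)=[N:1]C(F)(F)F`

The ring of atoms in which the bonds change runs through C6, N7, O9, C8 and N1 in `C=C[C:6]#[N+:7][O-:9].C[C:8](C)=[N:1]C(F)(F)F>>C=C[C:6]1=[N:7][O:9][C:8](C)(C)[N:1]1C(F)(F)F`. At the transition state these reacting atoms form a ring of five.

On the left, C6 and N7 are joined by a triple bond, C6 bears a vinyl group, N7 carries a formal positive charge and O9 a formal negative one. In the partner, N1 bears the trifluoromethyl group and is double-bonded to C8, which holds two methyl groups. On the right, C6-N1 is a new bond and O9-C8 is a new bond. N1-C8 drops to a single bond, C6-N7 is drawn double, and the two formal charges are gone.

The step drawn here, read from left to right, is a 1,3-dipolar cycloaddition of a nitrile oxide to an imine.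

How high is the saddle point of this step, and does one number describe it? Unless something else is named, an energy here is an electronic energy at ωB97M-V/def2-TZVP on geometries from B3LYP-D3(BJ)/def2-SVP in the gas phase and a barrier is counted from the separated molecules. The saddle point carries a barrier of 10.6 kcal/mol at ωB97M-V/def2-TZVP//B3LYP-D3(BJ)/def2-SVP in the gas phase, in electronic energy, above the separated molecules.

What happens to that value when the vibrations of the molecules enter? With zero-point energy counted, the saddle point has a barrier of 11.6 kcal/mol at ωB97M-V/def2-TZVP//B3LYP-D3(BJ)/def2-SVP in the gas phase, in electronic energy with zero-point energy, above the separated molecules. Beside that stands a second comparison: the barrier, counted from the separated molecules, moves by 1.0 kcal/mol when electronic energy with zero-point energy takes the place of electronic energy at B3LYP-D3(BJ)/def2-SVP in the gas phase: the two values count as about the same.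

Where does enthalpy place the same saddle point? The calculation arrives at a barrier of 11.0 kcal/mol at ωB97M-V/def2-TZVP//B3LYP-D3(BJ)/def2-SVP in the gas phase, in enthalpy, above the separated molecules. For this kind of energy, the barrier, counted from the separated molecules, moves by 0.4 kcal/mol when enthalpy takes the place of electronic energy at B3LYP-D3(BJ)/def2-SVP in the gas phase: the two values count as about the same.

And free energy, the next kind along the way? With harmonic modes the same saddle point has a barrier of 25.0 kcal/mol at ωB97M-V/def2-TZVP//B3LYP-D3(BJ)/def2-SVP in the gas phase, in free energy (harmonic, 1 atm), above the separated molecules. Set against the bare electronic energy, the barrier, counted from the separated molecules, rises by 14.4 kcal/mol when free energy (harmonic, 1 atm) takes the place of electronic energy at B3LYP-D3(BJ)/def2-SVP in the gas phase.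

Does the treatment of the low modes move this value? Handled after Grimme, they give a barrier of 25.4 kcal/mol at ωB97M-V/def2-TZVP//B3LYP-D3(BJ)/def2-SVP in the gas phase, in free energy (low modes after Grimme, 1 atm), above the separated molecules.

One choice is still open: the standard state. The standard state of a free energy for dissolved molecules is the fixed reference concentration to which every species is referred, written on a molar scale where a gas value is written in atmospheres. On that molar scale, harmonic modes give a barrier of 23.1 kcal/mol at ωB97M-V/def2-TZVP//B3LYP-D3(BJ)/def2-SVP in the gas phase, in free energy (harmonic, 1 M), above the separated molecules. The low modes after Grimme give a barrier of 23.5 kcal/mol at ωB97M-V/def2-TZVP//B3LYP-D3(BJ)/def2-SVP in the gas phase, in free energy (low modes after Grimme, 1 M), above the separated molecules. For this last variant, the barrier, counted from the separated molecules, rises by 12.9 kcal/mol when free energy (low modes after Grimme, 1 M) takes the place of electronic energy at B3LYP-D3(BJ)/def2-SVP in the gas phase.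

Where does the step lead once the ring has closed? The step has a reaction energy of -34.7 kcal/mol at ωB97M-V/def2-TZVP//B3LYP-D3(BJ)/def2-SVP in the gas phase, in electronic energy, between the minima at the two ends of the path. The geometry level gives a reaction energy of -27.6 kcal/mol at B3LYP-D3(BJ)/def2-SVP in the gas phase, in electronic energy, between the minima at the two ends of the path.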